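Start with what the drawing gives you: in `N[CH:2]([CH:5]=O)[C:7](=O)[OH:4]>>N[CH:2]=[C:7]=O.O=[CH:5][OH:4]` the carbon C2 bears an amino group and one hydrogen, and its two carbon neighbours are the aldehyde carbon C5 and the carboxylic acid carbon C7. This step is classed by the bonds that change in it: a carbon-oxygen bond forms, a carbon-carbon bond breaks, a carbon-oxygen bond breaks and a carbon-carbon single bond becomes a double bond; the other members are steps that start from one molecule, taken from two public data sets and computed anew, that share this pattern. Membership goes by the changing bonds and by which of them share an atom, not by what else the molecule bears; the largest member has 10 non-hydrogen atoms.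

What is the reactant, then? It is a single molecule, an amino acid with an aldehyde group on the carbon that also bears the amino group. What sits at the other reacting atoms? C5 bears a carbonyl oxygen and a hydrogen, while C7 bears a carbonyl oxygen and the hydroxyl oxygen O4, which has its own hydrogen. Which bonds change? C7-O4 breaks and C5-O4 forms, handing the hydroxyl oxygen from the acid carbon to the aldehyde carbon. C2-C5 breaks, and C2-C7 rises to a double bond. What do the four reacting atoms make at the saddle point? There, C2, C5, O4 and C7 form a ring of four atoms. How many molecules come out? Two: C5 now bears O4 and becomes the carbon of formic acid, `O=CO`, and the new double bond from C2 to C7 gives the aminoketene `NC=C=O`.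

Gas phase, electronic energies, barriers from the minimum at the reactant end of the path; the geometries come from B3LYP-D3(BJ)/def2-SVP. From B3LYP/def2-SVP to B3LYP-D3(BJ)/def2-SVP this step's barrier goes from 66.0 kcal/mol to 65.3 kcal/mol: by -0.7 kcal/mol. The 343 steps of its class computed alike show -0.1 kcal/mol in the median for that change, eight of ten between -0.8 kcal/mol and +0.4 kcal/mol: this step lies inside that span. A small median move, -0.1 kcal/mol: the allowance is what to mind; for a next step computed alike expect the barrier at B3LYP-D3(BJ)/def2-SVP within 0.7 kcal/mol of its barrier at B3LYP/def2-SVP plus the class's median: of the steps counted, eight of ten or more bear that out. With nothing added this step's barrier at B3LYP/def2-SVP lies 0.7 kcal/mol from the one at B3LYP-D3(BJ)/def2-SVP; the class's median brings it to 65.9 kcal/mol, which is 0.6 kcal/mol off: within the allowance. The 343 steps counted include this step.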